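Groups on and next to the reacting atoms come straight off the drawing: `N#C[C:5]1(C#N)[CH2:4][N:1]1c1ccc(-c2ccccc2Cl)cc1>>N#C[C-:5](C#N)[N+:1](c1ccc(-c2ccccc2Cl)cc1)=[CH2:4]`. As drawn, from left to right, this step is a ring opening of an aziridine to an azomethine ylide.

Left side first. C5 carries two cyano groups and no hydrogen. C4 is a methylene carbon, with two hydrogens as its only substituents. N1 carries an aryl group: a benzene ring bonded directly to the nitrogen. Para to the nitrogen, this ring bears a second benzene ring, and the second ring has a chlorine ortho to the bond that joins the two rings. The starting molecule holds a three-membered ring of one nitrogen and two carbons. N1, C4 and C5 are the atoms of that ring. No atom of the starting molecule has a formal charge.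

Now the bonds. C5-C4 breaks, and no bond forms between atoms that were unbonded on the left. N1-C4 rises to a double bond. The nitrogen stays bonded to the carbon with the cyano groups.

On the right, the ring is gone, and the three labelled atoms make an open chain with the nitrogen in the middle. N1 now bears a formal positive charge and a double bond to the methylene carbon, and it keeps its aryl group. C5 now bears a formal negative charge and keeps both cyano groups. The formal charges cancel, so the product is neutral overall, like the starting molecule. The two benzene rings, the chlorine and the cyano groups are unchanged as drawn.

On geometries from B3LYP-D3(BJ)/def2-SVP throughout: electronic energies in the gas phase, with barriers from the reactant at its lowest located minimum. Between B3LYP-D3(BJ)/def2-SVP and B3LYP-D3(BJ)/def2-TZVP this step's barrier moves by +0.6 kcal/mol: from 24.4 kcal/mol to 25.0 kcal/mol. Among the 57 steps of its class computed alike the median move is +0.6 kcal/mol; between 0.0 kcal/mol and +0.6 kcal/mol lie eight of ten: this step lies at the upper edge of that span. In eight of ten or more of these steps the class's median, added to the barrier at B3LYP-D3(BJ)/def2-SVP, gave the barrier at B3LYP-D3(BJ)/def2-TZVP to within 0.6 kcal/mol: on a next step of the class computed alike allow for that much. For this step too the sum came within the allowance: 25.0 kcal/mol, 0.0 kcal/mol from its barrier at B3LYP-D3(BJ)/def2-TZVP. B3LYP-D3(BJ)/def2-TZVP puts this step's barrier too low: on the same geometries ωB97M-V/def2-TZVP gives 32.5 kcal/mol.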